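Start with what sits on the reacting atoms in `CC(=O)C[S:6]C.C=C[CH2:9][Cl:2]>>C=C[CH2:9][S@@+:6](C)CC(C)=O.[Cl-:2]`. S6 carries a methyl group on one side and, on the other, a methylene carbon attached to a ketone carbonyl. C9 is a methylene carbon that bears Cl2 and stands next to a carbon-carbon double bond. Which bonds change? S6-C9 forms and C9-Cl2 breaks. On the right you see S6 with three carbons and a positive charge, and Cl2 alone as chloride.

The step drawn here, read from left to right, is a bimolecular alkylation of a sulfide by an alkyl halide to a sulfonium salt.

What would you expect from these groups alone? The forecaster reasoned that the double bond next to C9 should ease backside attack and lower the barrier against a plain saturated chloride. It reasoned that the ketone should pull electron density away from the sulfur and weaken it as a nucleophile. The barrier should therefore lie somewhat above that of an unsubstituted sulfide. For the reaction energy the forecaster argued that the new carbon-sulfur bond would be weaker than the carbon-chlorine bond lost, while the medium would strongly stabilise the ions. It expected a net change slightly downhill.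

Now for the calculation: from here on, energies are given in electronic energy at ωB97M-V/def2-TZVP//B3LYP-D3(BJ)/ma-def2-SVP (with p functions on hydrogen) in a conductor-like polarizable continuum model of acetonitrile, unless something else is named, and a barrier is counted from the separated molecules; the geometries were optimised in that medium too. For this saddle point you get a barrier in electronic energy above the separated molecules at ωB97M-V/def2-TZVP//B3LYP-D3(BJ)/ma-def2-SVP (with p functions on hydrogen) in a conductor-like polarizable continuum model of acetonitrile that comes to 21.2 kcal/mol. On the height of the step, the blind forecast of 24.0 kcal/mol for the barrier in electronic energy above the separated molecules at ωB97M-V/def2-TZVP//B3LYP-D3(BJ)/ma-def2-SVP (with p functions on hydrogen) in a conductor-like polarizable continuum model of acetonitrile came out 2.8 kcal/mol too high.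

But is that the only number you could call the barrier? Walk along the kinds of energy and see. The next entry is a barrier in electronic energy with zero-point energy above the separated molecules at ωB97M-V/def2-TZVP//B3LYP-D3(BJ)/ma-def2-SVP (with p functions on hydrogen) in a conductor-like polarizable continuum model of acetonitrile that comes to 21.3 kcal/mol. Then comes a barrier in enthalpy above the separated molecules at ωB97M-V/def2-TZVP//B3LYP-D3(BJ)/ma-def2-SVP (with p functions on hydrogen) in a conductor-like polarizable continuum model of acetonitrile that comes to 21.5 kcal/mol. Free energy brings a barrier in free energy (harmonic, 1 atm) above the separated molecules at ωB97M-V/def2-TZVP//B3LYP-D3(BJ)/ma-def2-SVP (with p functions on hydrogen) in a conductor-like polarizable continuum model of acetonitrile that comes to 32.5 kcal/mol.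

What about the softest vibrations? The treatment of low modes after Grimme gives each vibration an entropy between that of a harmonic oscillator and that of a free rotor, the softer the vibration the closer to the rotor, and it leaves zero-point energy and enthalpy harmonic. With that treatment you read a barrier in free energy (low modes after Grimme, 1 atm) above the separated molecules at ωB97M-V/def2-TZVP//B3LYP-D3(BJ)/ma-def2-SVP (with p functions on hydrogen) in a conductor-like polarizable continuum model of acetonitrile that comes to 33.6 kcal/mol.

And the standard state? Change it, and the harmonic treatment gives a barrier in free energy (harmonic, 1 M) above the separated molecules at ωB97M-V/def2-TZVP//B3LYP-D3(BJ)/ma-def2-SVP (with p functions on hydrogen) in a conductor-like polarizable continuum model of acetonitrile that comes to 30.7 kcal/mol. The same change under the Grimme treatment gives a barrier in free energy (low modes after Grimme, 1 M) above the separated molecules at ωB97M-V/def2-TZVP//B3LYP-D3(BJ)/ma-def2-SVP (with p functions on hydrogen) in a conductor-like polarizable continuum model of acetonitrile that comes to 31.7 kcal/mol.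

Now keep the geometries as they are and change only the method and basis set. What does each combination give? The barrier in electronic energy above the separated molecules in a conductor-like polarizable continuum model of acetonitrile, always with the saddle point and the minima on both sides as optimised at B3LYP-D3(BJ)/ma-def2-SVP (with p functions on hydrogen), comes to 9.6 kcal/mol at B3LYP-D3(BJ)/ma-def2-SVP (with p functions on hydrogen), 13.0 kcal/mol at B3LYP-D3(BJ)/def2-TZVP, 17.4 kcal/mol at PBE0-D3(BJ)/def2-TZVP, 20.7 kcal/mol at ωB97X-D/def2-TZVP and 21.2 kcal/mol at ωB97M-V/def2-TZVP.

Where does the step lead? The path has a reaction energy in electronic energy between the minima at the two ends of the path at ωB97M-V/def2-TZVP//B3LYP-D3(BJ)/ma-def2-SVP (with p functions on hydrogen) in a conductor-like polarizable continuum model of acetonitrile that comes to -1.3 kcal/mol. It also carries a reaction energy in electronic energy between the minima at the two ends of the path at B3LYP-D3(BJ)/ma-def2-SVP (with p functions on hydrogen) in a conductor-like polarizable continuum model of acetonitrile that comes to -5.9 kcal/mol. The two sides show a reaction energy in electronic energy between the separate, relaxed molecules of the two sides at ωB97M-V/def2-TZVP//B3LYP-D3(BJ)/ma-def2-SVP (with p functions on hydrogen) in a conductor-like polarizable continuum model of acetonitrile that comes to 1.3 kcal/mol. The blind forecast of -1.0 kcal/mol for the reaction energy in electronic energy between the separate, relaxed molecules of the two sides at ωB97M-V/def2-TZVP//B3LYP-D3(BJ)/ma-def2-SVP (with p functions on hydrogen) in a conductor-like polarizable continuum model of acetonitrile came out 2.3 kcal/mol too low.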